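The two molecules as drawn are a butadiene that carries chlorine on an inner carbon and an aldehyde whose carbonyl carbon is attached to a cyclopropyl ring: `Cl[C:8]([CH:1]=[CH2:7])=[CH2:3].C1CC1[CH:2]=[O:9]>>Cl[C:8]1=[CH:1][CH2:7][O:9][C@H:2](C2CC2)[CH2:3]1`. The product is a six-membered ring with one oxygen atom and one double bond. Two bonds form, C3-C2 and C7-O9, and the transition state is exo, with the reacting atoms in a ring of six. In the calculation, the reactant end of the path is one complex in which the two partners lie side by side.

Atom by atom, the IAO charge, at B3LYP-D3(BJ)/def2-SVP, in e at the reactant end of the path, then at the transition state, then at the product end: C3 -0.30, -0.31, -0.26; C8 0.01, 0.05, 0.00; C1 -0.14, -0.19, -0.19; C7 -0.27, -0.12, -0.03; C2 0.27, 0.17, 0.11; O9 -0.40, -0.44, -0.39. C2 is the carbonyl carbon of the aldehyde, bonded to the oxygen O9 and to the cyclopropyl ring; on the way to the transition state C2 has become more negative by 0.10 e: the largest such shift among the labelled atoms. C7 is the methylene end of the vinyl group of the diene, the carbon that is joined to the oxygen in the product; the largest shift toward positive charge among the labelled atoms on the way to the transition state is C7's: 0.15 e.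

The Wiberg bond orders (IAO basis, at B3LYP-D3(BJ)/def2-SVP) of the bonds that change, again at the reactant end of the path, the transition state and the product end: C3-C2 0.01, 0.46, 0.97; C7-O9 0.01, 0.37, 0.98; C8-C1 1.08, 1.38, 1.86; C3-C8 1.86, 1.40, 1.02; C1-C7 1.91, 1.47, 1.01; C2-O9 1.87, 1.43, 0.95. A synchronicity of 1 would mean that the bonds that form or break (C3-C2 and C7-O9) have all gone through the same share of their change in bond order at the transition state; it is 0.89, and the bonds that only change their order are not counted in it. In the mode that belongs to the single imaginary frequency of 558i cm-1 at the transition state, C3-C2 has the largest share of the stretching of the two forming bonds: 60%. C2 and C7 each stand at the end of one new bond and of one drawn double bond that is a single bond in the product. Reactant end of the path, transition state, product end: in that order, the sum of the Wiberg orders of the changing bonds that end at one atom: C2 (C3-C2 and C2-O9): 1.88, 1.89, 1.92, all three within 0.10 of each other; C7 (C7-O9 and C1-C7): 1.92, 1.84, 1.99, the transition state's neither the lowest nor the highest of the three by as much as 0.10. For the ring closure of the chlorodiene and the cyclopropyl aldehyde the computed climb is a 28.7 kcal/mol barrier in electronic energy above the separated molecules at ωB97M-V/def2-TZVP//B3LYP-D3(BJ)/def2-SVP in the gas phase.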